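`C=C[N:7]=[N+:3]=[N-:9].FC(F)(F)OC[C:4]#[CH:2]>>C=C[n:7]1[n:3][n:9][c:4](COC(F)(F)F)[cH:2]1`

`C=C[N:7]=[N+:3]=[N-:9].c1coc(C[C:4]#[CH:2])n1>>C=C[n:7]1[n:3][n:9][c:4](Cc2ncco2)[cH:2]1`

The two reactions drawn here belong to one class: read from left to right, each is a 1,3-dipolar cycloaddition of an azide to an alkyne.

The trifluoromethoxy member and the oxazol-2-yl member share one azide, vinyl azide, whose nitrogen chain runs N7, N3, N9 with the vinyl group on N7. They also share the reacting part of the alkyne: a terminal triple bond between C2, which carries the hydrogen, and C4, which carries a methylene carbon. In each reaction two bonds form, N7-C2 and N9-C4, and no bond breaks; N3-N9 and C2-C4 both stand in the product as bonds of the new ring. The one group that is changed sits on that methylene carbon. In the trifluoromethoxy member it is a trifluoromethoxy group, bound through its oxygen, with three fluorines on its carbon. In the oxazol-2-yl member it is an oxazole ring of five atoms, bound through the ring carbon between oxygen and nitrogen. Neither group stands on a reacting atom: C4 gains a bond, and the methylene carbon lies between it and the group. Each product is a five-membered triazole. Its ring runs N7, N3, N9, C4, C2, with the vinyl group on N7, a hydrogen on C2 and the methylene carbon with its group on C4.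

Either member's barrier starts from the separated molecules; the energies at both levels rest on the geometries optimised at B3LYP-D3(BJ)/def2-SVP; which barrier is the lower is said only for gaps over 1.0 kcal/mol; the kind of energy and the medium stay the same throughout: electronic energy, in the gas phase. At B3LYP-D3(BJ)/def2-SVP the barrier is 12.2 kcal/mol for the trifluoromethoxy member and 13.8 kcal/mol for the oxazol-2-yl member; between the two lies a gap of 1.6 kcal/mol, the trifluoromethoxy member being the lower. The trifluoromethoxy member's barrier stands at 15.8 kcal/mol and the oxazol-2-yl member's at 17.4 kcal/mol at B3LYP-D3(BJ)/def2-TZVP, a gap of 1.6 kcal/mol with the trifluoromethoxy member as the lower. The trifluoromethoxy member's barrier moves by +3.6 kcal/mol from B3LYP-D3(BJ)/def2-SVP to B3LYP-D3(BJ)/def2-TZVP, the oxazol-2-yl member's by +3.6 kcal/mol: taken as the oxazol-2-yl member's barrier less the trifluoromethoxy member's, the gap is +1.6 kcal/mol before the change and after, the same to the tenth. Taking the counted pairs of the class together, 697 pairs of 504 reactions, the sizes of the moves have these medians: 3.9 kcal/mol for a barrier, 0.3 kcal/mol for a gap; for eight of ten gaps the move is 0.7 kcal/mol or less; taken over the 370 pairs whose gap is called at B3LYP-D3(BJ)/def2-SVP: the same order at B3LYP-D3(BJ)/def2-TZVP in 296, the other order in 1, too close to call in 73; the class's count takes in this pair too. When a further pair of the class is taken up, what the gap is at B3LYP-D3(BJ)/def2-SVP serves as the estimate at B3LYP-D3(BJ)/def2-TZVP, and eight of ten stay within 0.7 kcal/mol of that; the barriers themselves move at least twice as far: 3.9 kcal/mol in the median against 0.3 kcal/mol; how true either level is lies outside these numbers. Here the gap moves by 0.0 kcal/mol, which is within the allowance of 0.7 kcal/mol; the trifluoromethoxy member has the lower barrier at B3LYP-D3(BJ)/def2-SVP and at B3LYP-D3(BJ)/def2-TZVP alike: the order holds.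

How often such an estimate holds was counted on some computed cases of the class; for further cases it may hold less often.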